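Start with the drawings and trust nothing else. In `C[N:3](O)[CH:5](C)C` the nitrogen N3 carries a methyl group, a hydroxyl group and the isopropyl carbon C5, and C5 bears two methyl groups. In `N=[C:7]=[O:6]` the central carbon C7 is doubly bonded to O6 and to a nitrogen that bears one hydrogen. The product is drawn as `[H]/N=[C:7](/[O:6][CH:5](C)C)[N:3](C)O`, where N3 is bonded to C7 and C5 is bonded to O6. Two bonds form, N3-C7 and C5-O6, one breaks, C5-N3, and C7-O6 drops to a single bond. At the transition state the reacting atoms form a ring of four atoms.

From these structures one would expect N3 to add to C7 cheaply, and that addition should build positive charge on N3 and weaken C5-N3. The forecaster reasoned that the costly part would be the transfer of C5 from N3 to O6. It thought that C5-O6 could form only once C5 had largely detached from N3. It expected the breaking of C5-N3 to run ahead of the forming of C5-O6. The transition state should then sit toward the product side. The forecaster pictured a fast addition and then an expensive alkyl transfer, which would make the path run in two stages. The forecaster judged the alkyl shift to carry the barrier of the step, and it reasoned that partial carbocation character would lower that barrier only somewhat.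

Now to the calculation. What follows is electronic energy at B3LYP-D3(BJ)/def2-SVP in the gas phase wherever nothing else is named, with each barrier counted from the complex of the two partners. Charges are IAO charges and bond orders are Wiberg bond orders in the IAO basis.

Where do N3, C7 and C5 stand on the climb? 25% into the stretch of the path in which the bonds change, the electronic energy at B3LYP-D3(BJ)/def2-SVP in the gas phase stands at 17.6 kcal/mol above the complex of the two partners; N3-C7 is 1.84 Å long (bond order 0.43), C5-O6 is 2.66 Å long (0.02), C5-N3 is 1.54 Å long (0.91).

What of the sequence at C5? The blind forecast that C5-N3 would change before C5-O6 along the path holds: along the path C5-N3 changes before C5-O6. On the path itself, C5-N3 reaches half of its change at 58% of the stretch of the path in which the bonds change, while C5-O6 reaches half of its change at 78% of that stretch.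

Do the bonds change in one sweep or in two separate movements? The blind forecast that the path would run in two stages does not hold: along the path the bonds change in one stage.

Where on this stretch is the saddle point? The transition state lies at 70% of the stretch of the path in which the bonds change. The blind forecast that the transition state would be late holds: judged by how far the bond changes have come, the transition state is late.

Which of the two new bonds stands further along there? At the transition state, N3-C7 is further along than C5-O6.

How high is the saddle point? The calculation gives a barrier in electronic energy above the complex of the two partners at B3LYP-D3(BJ)/def2-SVP in the gas phase that comes to 65.4 kcal/mol. Beside it stands a barrier in electronic energy above the complex of the two partners at ωB97M-V/def2-TZVP//B3LYP-D3(BJ)/def2-SVP in the gas phase that comes to 68.7 kcal/mol. The blind forecast of 45.0 kcal/mol for the barrier in electronic energy above the complex of the two partners at B3LYP-D3(BJ)/def2-SVP in the gas phase came out 20.4 kcal/mol too low.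

Back to C5, N3 and O6: how do they stand further on? 75% into the stretch of the path in which the bonds change, the electronic energy at B3LYP-D3(BJ)/def2-SVP in the gas phase stands at 64.8 kcal/mol above the complex of the two partners; N3-C7 is 1.48 Å long (bond order 0.88), C5-O6 is 2.21 Å long (0.36), C5-N3 is 2.39 Å long (0.20).

At 75% of that stretch the path is not yet at its end: the energy there lies 60.0 kcal/mol above the minimum at the product end of the path. The computed path has a reaction energy in electronic energy between the minima at the two ends of the path at B3LYP-D3(BJ)/def2-SVP in the gas phase that comes to 4.8 kcal/mol.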